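Which bonds have to be made and broken, atom by atom, in `O[C@:3]1([CH3:4])C[C@H:7]1[OH:9]>>O[C:3](C[CH:7]=[O:9])=[CH2:4].[H][H]`? What changes in this step is this: a hydrogen-hydrogen bond forms, a carbon-carbon bond breaks, a carbon-hydrogen bond breaks, a hydrogen-oxygen bond breaks, a carbon-carbon single bond becomes a double bond and a carbon-oxygen single bond becomes a double bond; the class of this step holds steps that start from one molecule, taken from two public data sets and computed anew, that share one pattern of such changes with it. For the class it counts which bonds change and which of them share an atom, nothing else in the molecule; no member has more than 8 non-hydrogen atoms.

H4-H9 has to be made, while C4-H4, O9-H9 and C3-C7 have to be broken; C4-C3 rises to a double bond and C7-O9 rises to a double bond. The starting material is a cyclopropane with a methyl group and two hydroxyl groups. Its ring consists of C3, C7 and an unlabelled methylene carbon. C3 carries the methyl carbon C4 and an unlabelled hydroxyl group. C7, the neighbouring ring carbon, carries one hydrogen and the hydroxyl oxygen O9. H4 is one of the three methyl hydrogens on C4, and H9 is the hydroxyl hydrogen on O9. The reactant is drawn with a defined configuration at C3 and at C7. At the saddle point the reacting atoms form a ring of six atoms: C3, C4, H4, H9, O9 and C7. One molecule gives two. The main product is an open chain of four carbons with no stereocentre: C3 is an enol carbon, bearing its hydroxyl group and a double bond to C4, and C7 is an aldehyde carbon, double-bonded to O9. The second product is dihydrogen.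

Measured from the minimum at the reactant end of the path, the two barriers share one level, B3LYP-D3(BJ)/def2-SVP, which also gave geometries and harmonic frequencies; the gas counts as ideal, 1 atm, 298.15 K; in this class one molecule passes through the saddle point. To the electronic barrier are added the changes in zero-point energy and thermal enthalpy and the entropy term, which is minus the temperature times the change in entropy. This step has an electronic barrier of 55.8 kcal/mol; in free energy it stands at 50.3 kcal/mol: a correction of -5.5 kcal/mol. -7.5 kcal/mol is the median correction over 41 of the class's steps, and -8.7 kcal/mol to -5.5 kcal/mol holds four in five of them; the step told here lies at the upper end of that range. The rule to carry over: electronic barrier less 7.5 kcal/mol gives the barrier in free energy, within 2.0 kcal/mol for at least four in five counted steps. The rule's answer for this step is 48.3 kcal/mol, the calculated barrier 50.3 kcal/mol; they part by 2.0 kcal/mol: inside the margin. With the geometries unchanged, a better level, ωB97M-V/def2-TZVP, gives this step an electronic barrier of 66.1 kcal/mol.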